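We put the step on the board as drawn: `COCCC[C:5](C)([CH3:4])[S@:2](C)=[O:9]>>COCCC[C:5](C)=[CH2:4].C[S:2][OH:9]`. As drawn, from left to right, this step is a sulfoxide syn elimination.

The forecaster pictured O9 reaching over to take H4 from C4 in one cyclic motion, with C5-S2 stretching and breaking in that same motion. The forecaster reasoned that the barrier would be paid for by C5-S2 and H4-C4 both being partly broken at the transition state. It argued that a tertiary C5 should lower the barrier somewhat, since the sulfur would leave a carbon with some positive character. It judged a methyl hydrogen a little less favourable than a methylene one, but it reasoned that the methyl could rotate freely and place H4 easily. It assumed that the remote ether chain would exert no real electronic effect. The forecaster judged that the tertiary centre should shade its estimate of the barrier downward. It expected C5-S2 to be considerably stretched at the transition state and H4-C4 to be only moderately elongated, with H4 roughly midway to O9. It reasoned that bond breaking would be well on and that the alkene would not yet be formed, and it concluded that the transition state should be central.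

Now let us read the drawing for ourselves. C5 carries S2, the methyl carbon C4, a second methyl group and a chain of three methylene groups that ends in a methoxy group. S2 carries its own methyl group and O9. Across the arrow, H4-O9 forms, H4-C4 breaks, C5-S2 breaks, S2-O9 drops to a single bond, and C4-C5 rises to a double bond. On the right we have `[CH2:4]=[C:5](C)CCCOC` and `C[S:2][OH:9]`, the second holding sulfur, its methyl group, O9 and H4.

We begin with the carbon-hydrogen bond at C4, where the calculation has H4-C4 at 1.10 Å at the reactant end of the path. The optimised saddle structure then has H4-C4 at 1.32 Å at the transition state. The forecast of 1.40 Å for H4-C4 is 0.08 Å longer than the calculated value and counts as a hit.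

Let us move across the board to sulfur, where the starting structure has C5-S2 at 1.91 Å at the reactant end of the path. In the transition state we find C5-S2 at 2.51 Å at the transition state. The forecast of 2.35 Å for C5-S2 is 0.16 Å shorter than the calculated value.

The new partner of the hydrogen needs a line as well. O9 comes in with H4-O9 at 1.30 Å, and the path ends with H4-O9 at 0.98 Å at the product end of the path.

Lengths alone leave us with three separate rulers, so we change the measure. For what comes next, charges are IAO charges and bond orders are Wiberg bond orders in the IAO basis, at B3LYP-D3(BJ)/def2-SVP. The two bonds at the hydrogen carry a bond order of 0.50 for H4-C4 at the transition state and a bond order of 0.39 for H4-O9. The bond order of C5-S2 at the transition state, 0.35, is smaller than that of H4-C4, 0.50. The bond between the two carbons carries a bond order of 1.34 for C4-C5 at the transition state.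

How do the two bonds at the hydrogen compare? At the transition state, H4-C4 and H4-O9 are about equally far along, and along the path H4-C4 and H4-O9 change together. In percentages, H4-C4 has covered 49% of the way to its product bond order at the transition state, and H4-O9 has covered 47% of the way to its product bond order. Turning to the bond at sulfur, C5-S2 has covered 56% of the way to its product bond order. The three forming and breaking bonds have made 51% of their change in bond order on average, with a synchronicity of 0.95 at the transition state. The path runs in one stage. The blind forecast that the transition state would be central holds: this is a central transition state.

We write the charges on the board in pairs, each atom beside itself. S2 starts with a charge of 1.00 e on S2 at the reactant end of the path and reaches a charge of 0.58 e on S2 at the transition state. O9 starts with a charge of -0.88 e on O9 at the reactant end of the path and reaches a charge of -0.70 e on O9 at the transition state. The travelling hydrogen starts with a charge of 0.15 e on H4 at the reactant end of the path and reaches a charge of 0.23 e on H4 at the transition state.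

That brings us to the energy, and we fix our terms before we write anything down. What follows is electronic energy at B3LYP-D3(BJ)/def2-TZVP on geometries from B3LYP-D3(BJ)/def2-SVP in the gas phase, with each barrier counted from the minimum at the reactant end of the path, wherever nothing else is named. The two ends of the step are separated by a reaction energy of 9.5 kcal/mol in electronic energy between the minima at the two ends of the path at B3LYP-D3(BJ)/def2-TZVP//B3LYP-D3(BJ)/def2-SVP in the gas phase.

Next we ask what a surrounding medium does to the climb. The barrier, counted from the reactant at its lowest located minimum, moves by 0.8 kcal/mol on the way from the gas phase into the SMD (solvation model based on density) continuum model of acetonitrile, at B3LYP-D3(BJ)/def2-SVP, in electronic energy: the two values count as about the same. The barrier, counted from the reactant at its lowest located minimum, moves by 0.7 kcal/mol on the way from the gas phase into the SMD (solvation model based on density) continuum model of toluene, at B3LYP-D3(BJ)/def2-SVP, in electronic energy: the two values count as about the same.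

We come to the height of the saddle itself, the question we have left for the end of the board. One set of structures, the saddle point and the minima on both sides as optimised at B3LYP-D3(BJ)/def2-SVP, gives a barrier in electronic energy above the minimum at the reactant end of the path in the gas phase of 21.7 kcal/mol at B3LYP-D3(BJ)/def2-SVP, 24.3 kcal/mol at PBE0-D3(BJ)/def2-SVP, 34.1 kcal/mol at ωB97M-V/def2-TZVP, 33.7 kcal/mol at ωB97X-D/def2-TZVP and 28.0 kcal/mol at B3LYP-D3(BJ)/def2-TZVP. The blind forecast of 29.0 kcal/mol for the barrier in electronic energy above the minimum at the reactant end of the path at B3LYP-D3(BJ)/def2-TZVP//B3LYP-D3(BJ)/def2-SVP in the gas phase lies 1.0 kcal/mol over the calculated value and counts as a hit.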